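`C[C@@:5]1(c2ccncc2)[CH2:9][CH:3]=[N:1]1>>C/[C:5](c1ccncc1)=[N:1]\[CH:3]=[CH2:9]`

`CC(=O)O[C@:5]1(C)[CH2:9][CH:3]=[N:1]1>>CC(=O)O/[C:5](C)=[N:1]/[CH:3]=[CH2:9]`

As drawn, from left to right, either reaction is a four-electron ring opening of a 1-azetine.

One swap separates the two structures: the group on C5. In the 4-pyridyl member that group is a pyridine ring, joined through the ring carbon opposite the ring nitrogen; in the acetoxy member it is an acetate, joined through its single-bonded oxygen. The rest of the drawing is shared. Each reactant is a four-membered ring holding one nitrogen. Going round it: N1, C3, C9, C5, and back to N1. C3 bears one hydrogen, C9 is a methylene, and C5 carries a methyl group beside the swapped group. Bond changes, same for both: C9-C5 breaks, and no new bond forms. Of the remaining ring bonds, C3-N1 drops to a single bond, C9-C3 rises to a double bond, and N1-C5 rises to a double bond. So the swapped group sits directly on a reacting atom: C5 loses a bond to C9 and is one end of N1-C5. Each product is an open chain running C9, C3, N1, C5, with a terminal methylene at C9. C5 keeps its methyl group and the swapped group, now as an imine carbon.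

The level B3LYP-D3(BJ)/def2-SVP and the gas phase hold for every barrier here; one set of geometries, from B3LYP-D3(BJ)/def2-SVP, serves both kinds of energy, and the harmonic frequencies come from there too; either member's barrier starts from the reactant at its lowest located minimum; two barriers that lie 1.0 kcal/mol or less apart count as too close to call; 298.15 K and 1 atm, ideal gas, are the conditions of the free energies.

The barriers in electronic energy are 31.6 kcal/mol for the 4-pyridyl member and 28.8 kcal/mol for the acetoxy member; the gap is 2.8 kcal/mol, and the lower barrier is the acetoxy member's.

In free energy the barrier is 30.3 kcal/mol for the 4-pyridyl member and 27.4 kcal/mol for the acetoxy member: the two lie 2.9 kcal/mol apart, and the acetoxy member has the lower barrier.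

From electronic energy to free energy the 4-pyridyl member's barrier moves by -1.3 kcal/mol and the acetoxy member's by -1.4 kcal/mol; the gap, the acetoxy member's barrier less the 4-pyridyl member's, goes from -2.8 kcal/mol to -2.9 kcal/mol: a move of 0.1 kcal/mol.

With 399 pairs of 336 reactions of this class counted, a barrier's move has a median size of 1.6 kcal/mol, a gap's move one of 0.3 kcal/mol, and eight of ten gaps move by no more than 0.7 kcal/mol; counted over the 266 pairs whose gap is called in electronic energy: the same order in free energy in 251, the other order in none, too close to call in 15; this pair is one of those counted.

When a further pair of the class is taken up, carry the gap over from electronic energy to free energy unchanged and allow 0.7 kcal/mol, which covers eight cases of ten; the barriers themselves move at least twice as far: 1.6 kcal/mol in the median against 0.3 kcal/mol; the 0.7 kcal/mol comes from the spread of the gaps' moves and holds nothing of the error of the harmonic treatment.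

This pair's gap moves by 0.1 kcal/mol, within the 0.7 kcal/mol that eight of ten keep; the acetoxy member has the lower barrier in electronic energy and in free energy alike: the order holds.

How often such an estimate holds was counted on some computed cases of the class; for further cases it may hold less often.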